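`C[N+:5]([B-:3](F)(F)[CH2:1][C:6](c1c(F)c(F)c(F)c(F)c1F)=[CH2:8])=[CH2:7]>>C[N:5]([B:3](F)F)[CH2:7][CH2:8][C:6](c1c(F)c(F)c(F)c(F)c1F)=[CH2:1]`

`C[N+:5]([B-:3](F)(F)[CH2:1][C:6](c1ccc(Br)cc1)=[CH2:8])=[CH2:7]>>C[N:5]([B:3](F)F)[CH2:7][CH2:8][C:6](c1ccc(Br)cc1)=[CH2:1]`

The two reactions drawn here belong to one class: read from left to right, each is a transfer of the allyl group from boron to the imine carbon within the adduct of an allylborane with an imine, over a ring of six, giving an aminoborane.

Both reactions share one reacting skeleton. In each reactant a chain of six atoms runs C7, N5, B3, C1, C6, C8, with a methylene carbon at each terminus. C7 is the imine carbon, double-bonded to N5, which also bears a methyl group and a bond to B3, and which carries the formal positive charge. B3 bears two fluorines and the formal negative charge, and it is bonded to the methylene carbon C1. C1 is joined to C6, and C6 is double-bonded to the terminal methylene carbon C8. In both members C8-C7 forms and C1-B3 breaks. C8-C6 drops to a single bond, N5-C7 drops to a single bond, and C6-C1 rises to a double bond.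

The two members differ in one group, the aryl group on C6. In the pentafluorophenyl member it is a benzene ring with fluorine on all five free ring carbons; in the 4-bromophenyl member it is a benzene ring with bromine on the ring carbon opposite the point of attachment. C6 keeps its three neighbours, so it neither gains nor loses a bond; it stands next to C8, an end of the new bond, and next to C1, an end of the broken one. Each product is an open-chain aminoborane with no formal charges: B3 bears two fluorines and is bonded to N5, N5 bears the methyl group and C7, and C7 is linked through C8 to C6, which carries the aryl group and a double bond to the terminal methylene carbon C1.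

A barrier means, for both members, the height above the reactant at its lowest located minimum; one set of geometries, from B3LYP-D3(BJ)/def2-SVP, serves both levels; which barrier is the lower is said only for gaps over 1.0 kcal/mol; the numbers compared are electronic energies in the gas phase.

At B3LYP-D3(BJ)/def2-SVP, the pentafluorophenyl member has a barrier of 7.1 kcal/mol and the 4-bromophenyl member one of 3.6 kcal/mol; the 4-bromophenyl member's is the lower by 3.5 kcal/mol.

At B3LYP-D3(BJ)/def2-TZVP the calculation gives 8.7 kcal/mol for the pentafluorophenyl member and 4.9 kcal/mol for the 4-bromophenyl member: the two lie 3.8 kcal/mol apart, and the 4-bromophenyl member has the lower barrier.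

The change from B3LYP-D3(BJ)/def2-SVP to B3LYP-D3(BJ)/def2-TZVP moves the pentafluorophenyl member's barrier by +1.6 kcal/mol and the 4-bromophenyl member's by +1.3 kcal/mol; the gap, the 4-bromophenyl member's barrier less the pentafluorophenyl member's, goes from -3.5 kcal/mol to -3.8 kcal/mol: a move of 0.3 kcal/mol.

Among 101 counted pairs that 97 reactions of the class form, a barrier's move has a median size of 1.5 kcal/mol, a gap's move one of 0.3 kcal/mol, and eight of ten gaps move by no more than 0.5 kcal/mol; the order that is called at B3LYP-D3(BJ)/def2-SVP, in 71 pairs, stands at B3LYP-D3(BJ)/def2-TZVP in 66, is turned round in none and is too close to call in 5; the count takes in this pair too.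

Turning to a further pair of the class, the estimate of the gap at B3LYP-D3(BJ)/def2-TZVP is the gap at B3LYP-D3(BJ)/def2-SVP, to within 0.5 kcal/mol in eight cases of ten; a barrier by itself moves by 1.5 kcal/mol in the median, at least twice as far as a gap (0.3 kcal/mol); none of these numbers says how accurate either level is.

This pair's own move of the gap, 0.3 kcal/mol, lies within the 0.5 kcal/mol that covers eight cases of ten; and the order stands: the lower barrier is the 4-bromophenyl member's at B3LYP-D3(BJ)/def2-SVP and at B3LYP-D3(BJ)/def2-TZVP.

How often such an estimate holds was counted on some computed cases of the class; for further cases it may hold less often.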